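Which bonds have to be made and which broken here? Look at the step as drawn: `COC[N:3]=[N+:9]=[N-:8].FC(F)(F)OC[C:2]#[CH:7]>>COC[n:3]1[n:9][n:8][c:2](COC(F)(F)F)[cH:7]1`. Two bonds form, N3-C7 and N8-C2, and no bond breaks. In `COC[N:3]=[N+:9]=[N-:8]`, N3 carries the methoxymethyl group and N8 is the free end of the azide. In `[CH:7]#[C:2]COC(F)(F)F`, C7 bears the hydrogen of the alkyne and C2 carries the side chain with the trifluoromethyl group. Join N3 to C7 and N8 to C2, and you arrive at `COC[n:3]1[cH:7][c:2](COC(F)(F)F)[n:8][n:9]1`, whose five-membered ring holds N3, N9, N8, C2 and C7.

The step drawn here, read from left to right, is a 1,3-dipolar cycloaddition of an azide to an alkyne.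

The saddle point and the minima on both sides were optimised at B3LYP-D3(BJ)/def2-SVP in the gas phase, and every other level you meet here is a single point on those structures. So what do you want to know? How high is the saddle point, and how far does that number differ from level to level? What does the whole step come to in energy?

One convention comes before any number: unless something else is named, barriers are counted from the separated molecules and given in electronic energy, in the gas phase, at B3LYP-D3(BJ)/def2-SVP. Where do we start? The optimisation level itself gives a barrier of 11.0 kcal/mol at B3LYP-D3(BJ)/def2-SVP in the gas phase, in electronic energy, above the separated molecules. The single points open with a barrier of 16.1 kcal/mol at B3LYP/6-31G(d)//B3LYP-D3(BJ)/def2-SVP in the gas phase, in electronic energy, above the separated molecules. Next you have a barrier of 14.9 kcal/mol at B3LYP-D3(BJ)/def2-TZVP//B3LYP-D3(BJ)/def2-SVP in the gas phase, in electronic energy, above the separated molecules. The third single point brings a barrier of 14.7 kcal/mol at M06-2X/6-31G(d)//B3LYP-D3(BJ)/def2-SVP in the gas phase, in electronic energy, above the separated molecules. The last one gives a barrier of 16.3 kcal/mol at M06-2X/6-311+G(d,p)//B3LYP-D3(BJ)/def2-SVP in the gas phase, in electronic energy, above the separated molecules.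

Now for the whole step, from the two reactants to the product. Its energy starts from a -77.7 kcal/mol reaction energy at B3LYP-D3(BJ)/def2-SVP in the gas phase, in electronic energy, between the separate, relaxed molecules of the two sides. The single points then give a -72.4 kcal/mol reaction energy at B3LYP/6-31G(d)//B3LYP-D3(BJ)/def2-SVP in the gas phase, in electronic energy, between the separate, relaxed molecules of the two sides. You also get a -68.9 kcal/mol reaction energy at B3LYP-D3(BJ)/def2-TZVP//B3LYP-D3(BJ)/def2-SVP in the gas phase, in electronic energy, between the separate, relaxed molecules of the two sides. The next entry is a -82.3 kcal/mol reaction energy at M06-2X/6-31G(d)//B3LYP-D3(BJ)/def2-SVP in the gas phase, in electronic energy, between the separate, relaxed molecules of the two sides. To finish, there is a -76.8 kcal/mol reaction energy at M06-2X/6-311+G(d,p)//B3LYP-D3(BJ)/def2-SVP in the gas phase, in electronic energy, between the separate, relaxed molecules of the two sides.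

Back to the saddle point, and take the levels in the same order. What separates the first single point from the optimisation level? From B3LYP-D3(BJ)/def2-SVP to B3LYP/6-31G(d)//B3LYP-D3(BJ)/def2-SVP the barrier, counted from the separated molecules, rises by 5.1 kcal/mol; both barriers are in electronic energy in the gas phase. And the second? From B3LYP-D3(BJ)/def2-SVP to B3LYP-D3(BJ)/def2-TZVP//B3LYP-D3(BJ)/def2-SVP the barrier, counted from the separated molecules, rises by 3.9 kcal/mol; both barriers are in electronic energy in the gas phase. What about the third? From B3LYP-D3(BJ)/def2-SVP to M06-2X/6-31G(d)//B3LYP-D3(BJ)/def2-SVP the barrier, counted from the separated molecules, rises by 3.7 kcal/mol; both barriers are in electronic energy in the gas phase. And the last? From B3LYP-D3(BJ)/def2-SVP to M06-2X/6-311+G(d,p)//B3LYP-D3(BJ)/def2-SVP the barrier, counted from the separated molecules, rises by 5.3 kcal/mol; both barriers are in electronic energy in the gas phase.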